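A: We begin at the reactant end of the path, with the sultine as drawn: `CC(=O)OC[C:4]1=[C:5](C)[CH2:2][S@:3](=O)[O:7][CH2:6]1`.

B: Read the ring out, atom by atom.

A: The ring has six atoms: C2, S3, O7, C6, C4 and C5. C2 and C6 are methylene carbons, C2 bound to sulfur and C6 bound to oxygen. C4 and C5 carry the ring's double bond. C5 bears a methyl group, and C4 bears a methylene that holds the ester group. S3 carries a further oxygen outside the ring, and S3 is a stereocentre as drawn.

B: Now the whole step, with both sides on the page.

A: As drawn, it runs `CC(=O)OC[C:4]1=[C:5](C)[CH2:2][S@:3](=O)[O:7][CH2:6]1>>CC(=O)OC[C:4]([C:5](C)=[CH2:2])=[CH2:6].O=[S:3]=[O:7]`.

B: Name the bonds that change.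

A: Two bonds break, C2-S3 and C6-O7. C2-C5 rises to a double bond, and so does C4-C6. C5-C4 drops to a single bond. O7-S3 rises to a double bond.

B: Then say where the atoms end up.

A: S3, O7 and the outer oxygen leave as sulfur dioxide, in which S3 is no stereocentre. The other fragment holds C2, C5, C4 and C6 as a chain with methylene ends at C2 and C6, and the methyl group and the ester side chain stay on C5 and C4. The step drawn here, read from left to right, is a retro-hetero-Diels-Alder loss of sulfur dioxide from a sultine to a diene.

B: Fix the conventions for the numbers.

A: Unless the sentence names something else, read every energy as electronic energy at B3LYP-D3(BJ)/def2-SVP in the gas phase and every barrier as measured from the minimum at the reactant end of the path. This step's numbers are for its exo transition state. As for the bonds, the charges are IAO charges and the bond orders are of Wiberg's kind, in the IAO basis.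

B: Keep an eye on C2-S3 and C6-O7. Where does the transition state lie?

A: The transition state comes at 40% of the stretch of the path in which the bonds change.

B: Give the two bonds at that point.

A: 40% into the stretch of the path in which the bonds change, the electronic energy at B3LYP-D3(BJ)/def2-SVP in the gas phase stands at 17.6 kcal/mol above the minimum at the reactant end of the path; C2-S3 is 2.29 Å long (bond order 0.42), C6-O7 is 1.98 Å long (0.39).

B: How high is the barrier?

A: The climb comes out as a barrier of 17.6 kcal/mol at B3LYP-D3(BJ)/def2-SVP in the gas phase, in electronic energy, above the minimum at the reactant end of the path. Beside it stands a barrier of 23.8 kcal/mol at ωB97M-V/def2-TZVP//B3LYP-D3(BJ)/def2-SVP in the gas phase, in electronic energy, above the minimum at the reactant end of the path.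

B: Is this transition state early or late?

A: Early or late is judged here by the bond orders: on average the two breaking bonds have come 55% of their way at the transition state (early under 40%, late over 60%), which makes it central; the place on the way, in per cent of the stretch, is a second measure. The path runs in one stage.

B: Look at C2-S3 and C6-O7 once more, then, at a point past the saddle.

A: 74% into the stretch of the path in which the bonds change, the electronic energy at B3LYP-D3(BJ)/def2-SVP in the gas phase stands at 12.0 kcal/mol above the minimum at the reactant end of the path; C2-S3 is 2.57 Å long (bond order 0.18), C6-O7 is 2.41 Å long (0.09). At 74% of that stretch the path is not yet at its end: the energy there lies 5.3 kcal/mol above the minimum at the product end of the path. The calculation gives a reaction energy of 6.7 kcal/mol at B3LYP-D3(BJ)/def2-SVP in the gas phase, in electronic energy, between the minima at the two ends of the path.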